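`C[C@@:3]12C[C@@H](C(N)=O)[C@@H:7]([CH:5]=[N:1]1)[N:9]=[N:4]2>>C[C:3]1=[N:1][CH:5]=[CH:7][C@H](C(N)=O)C1.[N:9]#[N:4]`

`C[C@@:3]12CC[C@@H:7]([CH:5]=[N:1]1)[N:9]=[N:4]2>>C[C:3]1=[N:1][CH:5]=[CH:7]CC1.[N:9]#[N:4]`

Taken from left to right as drawn, each of the two reactions is a retro-Diels-Alder loss of dinitrogen from the bridged adduct of an azine and an alkene or allene.

The carbamoyl member and the hydrogen member share one cage on the left-hand side: two bridgehead carbons, C3 and C7, tied by three bridges of two atoms each. One bridge is N1 and C5, joined by a double bond; another is N4 and N9, also joined by a double bond; the third is two ring carbons. C3 carries a methyl group. The right-hand side of each reaction holds two molecules: dinitrogen and a six-membered ring with one nitrogen atom. In both members C3-N4 and N9-C7 are gone. N4-N9 rises to a triple bond, C3-N1 rises to a double bond, C7-C5 rises to a double bond, and C5-N1 drops to a single bond. The one change from member to member lies in the third bridge, which runs from C3 through a methylene carbon to a carbon bonded to C7. In the carbamoyl member that carbon bears the carbamoyl group; in the hydrogen member a hydrogen atom stands in its place. This group is on no atom whose bonds change: its carbon is next to C7, and the methylene carbon stands between its carbon and C3. On the right-hand side it has the same place, next to C7 in the ring.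

Lower means more negative or less positive, and a lower member is named only where the two differ by more than 1.0 kcal/mol; neither kind of energy has structures of its own: structures and harmonic frequencies are those of B3LYP-D3(BJ)/def2-SVP; only the kind of energy changes; level and medium stay B3LYP-D3(BJ)/def2-SVP and the gas phase; right-hand side less left-hand side, taken between the separate, relaxed molecules of the two sides: that is either member's reaction energy; each free energy is that of ideal gases at 1 atm and 298.15 K; two product molecules have more free motion than the one reactant had, and only the free energy counts that gain of entropy.

For the reaction energy in electronic energy the calculation returns -33.5 kcal/mol for the carbamoyl member and -31.6 kcal/mol for the hydrogen member: a difference of 1.9 kcal/mol, and the carbamoyl member lies lower.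

In free energy the carbamoyl member shows a reaction energy of -48.4 kcal/mol, the hydrogen member one of -46.9 kcal/mol; the difference comes to 1.5 kcal/mol, and the lower value belongs to the carbamoyl member.

The difference, the hydrogen member's reaction energy less the carbamoyl member's, is what a formal exchange would cost or give: the hydrogen member's reaction forwards together with the carbamoyl member's backwards.

The step from electronic energy to free energy changes the reaction energy of the carbamoyl member by -14.9 kcal/mol and that of the hydrogen member by -15.3 kcal/mol: the difference goes from +1.9 kcal/mol to +1.5 kcal/mol, a change of 0.4 kcal/mol.

For 416 counted pairs from 385 reactions of the class, 0.2 kcal/mol is the median size of a difference's change, 15.3 kcal/mol that of a reaction energy's shift; in eight pairs out of ten the change is 0.4 kcal/mol or less; a lower member can be named in electronic energy in 191 pairs: in free energy the same member is lower in 174, the other in none, and the call is too close in 17; this pair is one of the pairs counted for the class.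

If a pair is a new one of this class, no correction is applied: the difference in electronic energy is taken over in free energy, and eight times out of ten that misses by 0.4 kcal/mol or less; the ranking is kept in 174 of 191 ranked pairs; for a single reaction energy the median shift is 15.3 kcal/mol: at least twice a difference's 0.2 kcal/mol; agreement between the two settings is counted; the accuracy of the harmonic treatment is a separate matter.

For this pair the rule is off by 0.4 kcal/mol, a miss within the 0.4 kcal/mol that covers eight pairs in ten; and the carbamoyl member keeps the lower reaction energy from electronic energy to free energy.

How often such an estimate holds was counted on some computed cases of the class; for further cases it may hold less often.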